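Let us start with what the forecaster has on the board: the structures, the bonds that change, the level and the medium, and no number of any kind from the calculation. Here is the step as drawn: `C/[N:3]=[CH:9]/[CH:5]=[CH:1]\[O:6][C:7](=O)c1ccccc1>>C[N:3](/[CH:9]=[CH:5]\[CH:1]=[O:6])[C:7](=O)c1ccccc1`. As drawn, from left to right, this step is a 1,5-shift of an acyl group from oxygen to nitrogen.

Let us read the drawing together. On the left, C7 carries a phenyl ring and a carbonyl oxygen and is bonded to O6. O6 sits on C1, and a chain runs on through C5 and C9 to N3, which bears a methyl group. On the right, C7 is bonded to N3. So N3-C7 forms and O6-C7 breaks. Along the chain, N3-C9 drops to a single bond, C9-C5 rises to a double bond, C5-C1 drops to a single bond and C1-O6 rises to a double bond.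

Now we follow the forecaster. The forecaster pictured the lone pair on N3 attacking C7 while O6 departs. It reasoned that an amide carbonyl should be far more stabilised than an enol ester, so the step should run strongly downhill. It reasoned that such a step should shift the saddle point toward the reactant side. The forecaster thought that N3 would be a modest nucleophile and C7 a decent acceptor, and it reasoned from these toward a figure for the barrier. The forecaster expected the forming N3-C7 bond to stay fairly long at the saddle point and the breaking O6-C7 bond to be moderately stretched. The forecaster concluded that the transition state would still be central.

Now we turn to the calculation: the level is ωB97M-V/def2-TZVP//B3LYP-D3(BJ)/def2-SVP in the gas phase and the energies are given in electronic energy, unless something else is named; a barrier is counted from the minimum at the reactant end of the path. Over the step as a whole, we read a -4.0 kcal/mol reaction energy in electronic energy between the minima at the two ends of the path at ωB97M-V/def2-TZVP//B3LYP-D3(BJ)/def2-SVP in the gas phase.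

How high is the pass? With the saddle point and the minima on both sides kept as optimised at B3LYP-D3(BJ)/def2-SVP, the barrier in electronic energy above the minimum at the reactant end of the path in the gas phase comes to 8.4 kcal/mol at B3LYP-D3(BJ)/def2-SVP, 10.3 kcal/mol at M06-2X/6-31G(d), 9.0 kcal/mol at ωB97X-D/6-311+G(d,p), 9.9 kcal/mol at ωB97X-D/def2-TZVP and 9.9 kcal/mol at ωB97M-V/def2-TZVP. Concerning the height of that pass, the blind forecast of 26.0 kcal/mol for the barrier in electronic energy above the minimum at the reactant end of the path at ωB97M-V/def2-TZVP//B3LYP-D3(BJ)/def2-SVP in the gas phase was 16.1 kcal/mol too high.

Next we go to the saddle point itself and take the bond that forms. The optimised structure has N3-C7 measuring 1.83 Å at the transition state, against N3-C7 measuring 1.43 Å at the product end of the path. The blind forecast of 1.95 Å for N3-C7 at the transition state was 0.12 Å too long, which counts as a hit.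

Then the bond that breaks. Here the computed geometry has O6-C7 measuring 1.38 Å at the reactant end of the path, against O6-C7 measuring 1.55 Å at the transition state. The forecast of 1.80 Å for O6-C7 was 0.25 Å too long.

How far have the bonds come at that point? We need one word on terms: by bond order is meant the Wiberg bond order in the IAO basis, by charge the IAO charge, at B3LYP-D3(BJ)/def2-SVP. The two reacting bonds stand at an N3-C7 bond order of 0.47 at the transition state and an O6-C7 bond order of 0.69. Toward the nitrogen end of the chain we find an N3-C9 bond order of 1.65 and a C9-C5 bond order of 1.22. Toward the oxygen end we find a C5-C1 bond order of 1.56 and a C1-O6 bond order of 1.25.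

Let us put those changes on a common scale. N3-C7 has made 46% of its change in bond order, and O6-C7 has made 30% of its change in bond order. On average the two forming and breaking bonds stand at 38% of their change in bond order, with a synchronicity of 0.79 at the transition state. Along the path the bonds change in one stage. As for where the saddle point sits on the path, the blind forecast that the transition state would be central does not hold: the saddle point is early.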